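What sits on the atoms that will react? In `CC(=O)[CH:5]=[N+:6]=[N-:9]` an acetyl group sits on C5, and C5 carries one hydrogen besides. C5 is bonded to N6, and N9 stands at the end of the chain of three atoms. The other molecule, `C/[CH:1]=[CH:4]/C`, has one methyl group on C1 and one on C4. These two methyl groups are drawn on opposite sides of the C1-C4 double bond.

Which bonds have to change? The labelled reaction is `CC(=O)[CH:5]=[N+:6]=[N-:9].C/[CH:1]=[CH:4]/C>>CC(=O)[C@H:5]1[N:6]=[N:9][C@@H:4](C)[C@@H:1]1C`. Two bonds form: C5-C1 forms and N9-C4 forms. C5-N6 drops to a single bond, and C1-C4 drops to a single bond. The product is a ring of five atoms, C5, N6, N9, C4 and C1, with a double bond between N6 and N9. Each ring carbon keeps its group: the acetyl group on C5, a methyl group on C4 and a methyl group on C1.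

Where, then, is the fork? Both paths make and change the same bonds. They part in the product as drawn. Path 2 leads to `CC(=O)[C@H:5]1[N:6]=[N:9][C@@H:4](C)[C@@H:1]1C` and path 1 leads to `CC(=O)[C@H:5]1[N:6]=[N:9][C@H:4](C)[C@H:1]1C`. The two drawings keep C5 alike and carry the opposite configuration at both C4 and C1. At both transition states the reacting atoms form a ring of five atoms, and in both the acetyl carbonyl group is s-trans to the reacting C5-N6 double bond.

What would one expect from these drawings alone? The forecaster reasoned that in path 1 the acetyl group would land on the same face as the methyl group on C1. It reasoned that these two groups would be brought toward each other across the forming C5-C1 bond. In path 2 the acetyl group would share its face with the methyl group on C4, across the ring. The forecaster argued that the contact in path 1 would be felt where the reacting centres come closest, and that path 2 would be relieved of it. The forecaster expected that path 2 would have the lower barrier.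

Now the energies. The level is ωB97M-V/def2-TZVP//B3LYP-D3(BJ)/def2-SVP in the gas phase and the energies are given in electronic energy, unless something else is named; a barrier is counted from the separated molecules. The blind forecast that path 2 would have the lower barrier does not hold: the barrier in electronic energy above the separated molecules at ωB97M-V/def2-TZVP//B3LYP-D3(BJ)/def2-SVP in the gas phase on path 2, 20.7 kcal/mol, and that on path 1, 21.1 kcal/mol, are about the same.

How wide is the gap between the two barriers? The barrier in electronic energy above the separated molecules at ωB97M-V/def2-TZVP//B3LYP-D3(BJ)/def2-SVP in the gas phase of path 1 and that of path 2 lie 0.4 kcal/mol apart, which counts as about the same. Path 2 and path 1 lie too close to name a winner.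

What lies beyond the saddle points? Each path ends in its own five-membered ring, with C5-C1 and N9-C4 in place. Turning to these two rings, the reaction energy in electronic energy between the separate, relaxed molecules of the two sides at ωB97M-V/def2-TZVP//B3LYP-D3(BJ)/def2-SVP in the gas phase on path 1, -31.4 kcal/mol, is higher than that on path 2, -33.4 kcal/mol.

How far has each path come at its transition state? The bond orders are of Wiberg's kind, in the IAO basis and the charges are IAO charges, at B3LYP-D3(BJ)/def2-SVP. As for the position along the path, the transition state is early in both paths.

Does one of the two new bonds run ahead of the other on either path? N9-C4 and C5-C1 are about equally far along at the transition state of path 2, and N9-C4 and C5-C1 are about equally far along at the transition state of path 1.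

Does anything at the saddle point divide the two paths, in the charges on the four joining atoms or in the progress of the new bonds? The two paths are about the same in the mean share of their change in bond order that the two forming bonds have made, the charge on C5, the charge on N9, the charge on C1, the charge on C4 and the synchronicity, all at the transition state.

One question remains: how do the two barriers read at the level of the geometries? The barrier in electronic energy above the separated molecules at B3LYP-D3(BJ)/def2-SVP in the gas phase on path 2, 16.7 kcal/mol, and that on path 1, 16.9 kcal/mol, are about the same.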